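`O=C[C@H:4]1C[O:7]1`

Three bonds carry this step: C4-H4 breaks, C4-O7 breaks, and O7-H4 forms. The starting material `O=C[C@H:4]1C[O:7]1` is an epoxide with an aldehyde group attached to the ring carbon C4. That carbon holds the hydrogen H4 and is bonded to the ring oxygen O7. In the product `[O-]C=[C+:4]C[OH:7]` the epoxide is open, the former H4 sits on O7 as a hydroxyl group, and C4 is drawn with a positive formal charge while the former aldehyde oxygen is drawn with a negative one. So the hydrogen only has to hop from C4 to its direct neighbour O7, and the link between these two atoms is given up in the same step.

At the saddle point the reacting atoms C4, H4 and O7 form a ring of three atoms. All structures, meaning the saddle point and the minima on both sides of it, were optimised at B3LYP-D3(BJ)/def2-SVP in the gas phase. The other levels are single points on those structures.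

What does a bench chemist want from such a result? How high is the barrier for this hydrogen hop, how much energy does the charge-separated product cost, and how far does each answer depend on the level named beside it?

A word on bookkeeping comes before any energy: energies are given in electronic energy at B3LYP-D3(BJ)/def2-SVP in the gas phase, unless something else is named, and a barrier is counted from the minimum at the reactant end of the path. For the climb from the epoxide to the saddle point the calculation finds a 71.3 kcal/mol barrier in electronic energy above the minimum at the reactant end of the path at B3LYP-D3(BJ)/def2-SVP in the gas phase. The product end of the same path shows a reaction energy in electronic energy between the minima at the two ends of the path at B3LYP-D3(BJ)/def2-SVP in the gas phase that comes to 61.9 kcal/mol.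

Now the single points, one level at a time. The next level on these structures yields a 75.1 kcal/mol barrier in electronic energy above the minimum at the reactant end of the path at M06-2X/def2-TZVP//B3LYP-D3(BJ)/def2-SVP in the gas phase. Set against the geometry's own level, going from B3LYP-D3(BJ)/def2-SVP to M06-2X/def2-TZVP//B3LYP-D3(BJ)/def2-SVP, in electronic energy in the gas phase, raises the barrier, counted from the minimum at the reactant end of the path, by 3.8 kcal/mol. For the opened product it returns a reaction energy in electronic energy between the minima at the two ends of the path at M06-2X/def2-TZVP//B3LYP-D3(BJ)/def2-SVP in the gas phase that comes to 65.8 kcal/mol.

The remaining level has a 71.8 kcal/mol barrier in electronic energy above the minimum at the reactant end of the path at ωB97M-V/def2-TZVP//B3LYP-D3(BJ)/def2-SVP in the gas phase. The product comes with a reaction energy in electronic energy between the minima at the two ends of the path at ωB97M-V/def2-TZVP//B3LYP-D3(BJ)/def2-SVP in the gas phase that comes to 61.1 kcal/mol. As for the barrier's shift, going from B3LYP-D3(BJ)/def2-SVP to ωB97M-V/def2-TZVP//B3LYP-D3(BJ)/def2-SVP, in electronic energy in the gas phase, moves the barrier, counted from the minimum at the reactant end of the path, by 0.5 kcal/mol, which counts as about the same.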